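Take the drawn reaction, `c1ccc([C:7]2=[CH:10][C:8](=[O:1])[C:3](=[O:4])[O:2]2)c(C2OCCO2)c1>>c1ccc([C:7]([CH:10]=[C:8]=[O:1])=[O:2])c(C2OCCO2)c1.[C-:3]#[O+:4]`, and read the groups on its reacting atoms. You see a five-membered ring of C7, C10, C8, C3 and O2. C8 and C3 each carry a carbonyl oxygen, and C7 carries an aryl ring. What leaves? C3 goes off with O4 as carbon monoxide, `[C-:3]#[O+:4]`, and the bonds O2-C3 and C3-C8 break, leaving the open chain `[O:1]=[C:8]=[CH:10][C:7](=[O:2])c1ccccc1C1OCCO1`. In the same step, O2-C7 rises to a double bond, C8-C10 rises to a double bond, C3-O4 rises to a triple bond and C10-C7 drops to a single bond.

Now the one change. You compare `[O:1]=[C:8]1[CH:10]=[C:7](c2ccccc2C2OCCO2)[O:2][C:3]1=[O:4]`, with its 1,3-dioxolan-2-yl group, and `CCC(=O)c1ccccc1[C:7]1=[CH:10][C:8](=[O:1])[C:3](=[O:4])[O:2]1`, with a propanoyl group in the same place. Where is that place? It is on the aryl ring, two ring carbons away from C7, and the group touches none of the atoms that change their bonds.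

What might such a group do from there? The forecaster reasoned that the propanoyl group would compete with the five-membered ring for the electrons of the aryl ring. It argued that this would raise the reactant relative to the transition state. The forecaster thought that the 1,3-dioxolan-2-yl group would act on both of them roughly equally. The forecaster concluded that the propanoyl member would have the lower barrier by a small margin.

Unless something else is named, an energy here is an electronic energy at ωB97M-V/def2-TZVP on geometries from B3LYP-D3(BJ)/def2-SVP in the gas phase, and a barrier is counted from the reactant at its lowest located minimum. On the order of the two members, the blind forecast that the propanoyl member would have the lower barrier holds: the barrier in electronic energy above the reactant at its lowest located minimum at ωB97M-V/def2-TZVP//B3LYP-D3(BJ)/def2-SVP in the gas phase for the 1,3-dioxolan-2-yl member, 29.1 kcal/mol, is higher than that for the propanoyl member, 27.2 kcal/mol. The blind forecast of 1.5 kcal/mol for the gap by which the propanoyl member would lie below the other, both barriers taken in electronic energy above the reactant at its lowest located minimum at ωB97M-V/def2-TZVP//B3LYP-D3(BJ)/def2-SVP in the gas phase, came out 0.4 kcal/mol too small, which counts as a hit.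

What, then, does the swap do to the barrier, read from one member to the other? The barrier in electronic energy above the reactant at its lowest located minimum at ωB97M-V/def2-TZVP//B3LYP-D3(BJ)/def2-SVP in the gas phase of the propanoyl member lies 1.9 kcal/mol below that of the 1,3-dioxolan-2-yl member.

Let us open the two transition states, and you can judge them for yourselves. The bond orders are of Wiberg's kind, in the IAO basis and the charges are IAO charges, at B3LYP-D3(BJ)/def2-SVP. Put the two breaking bonds, O2-C3 and C3-C8, next to each other in each member. O2-C3 is further along than C3-C8 at the transition state of the 1,3-dioxolan-2-yl member, and at the transition state of the propanoyl member, C3-C8 is less advanced than O2-C3.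

Where on the path do these saddle points stand? The transition state is late in both members.

What about the progress of the two bonds, the charges on the atoms that lose them, and how evenly they go? The two members are about the same in the mean share of their change in bond order that the two breaking bonds have made, the charge on O2, the charge on C3, the charge on C8 and the synchronicity, all at the transition state.

Where does the step end? The reaction energy in electronic energy between the separate, relaxed molecules of the two sides at ωB97M-V/def2-TZVP//B3LYP-D3(BJ)/def2-SVP in the gas phase for the 1,3-dioxolan-2-yl member, 14.4 kcal/mol, and that for the propanoyl member, 13.7 kcal/mol, are about the same.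

One more look at the pair of barriers, on the geometries themselves: the barrier in electronic energy above the reactant at its lowest located minimum at B3LYP-D3(BJ)/def2-SVP in the gas phase for the 1,3-dioxolan-2-yl member, 29.9 kcal/mol, is higher than that for the propanoyl member, 28.1 kcal/mol.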